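Which bonds have to be made and which broken in `O=c1o[c:1](-c2ccccc2)[cH:2][cH:4][cH:6]1.CS[C:8]#[CH:7]>>CS[C:8]1=[CH:7][C@H:6]2C(=O)O[C@:1]1(c1ccccc1)[CH:2]=[CH:4]2`? C6-C7 and C1-C8 form, and nothing in the drawing breaks. The molecule `O=c1[cH:6][cH:4][cH:2][c:1](-c2ccccc2)o1` is a six-membered ring holding one oxygen atom and a carbonyl group. In it, C1 carries the phenyl group and stands next to the ring oxygen, while C6 stands next to the carbonyl carbon. The alkyne `[CH:7]#[C:8]SC` offers C7, which bears hydrogen, and C8, which bears the sulfur with its methyl group. Around the old ring, C4-C2 gains double-bond character, while C6-C4 and C2-C1 drop to a single bond; in the alkyne, C7-C8 drops from a triple to a double bond. The product `CS[C:8]1=[CH:7][C@@H:6]2[CH:4]=[CH:2][C@@:1]1(c1ccccc1)OC2=O` has C6 and C1 as bridgeheads, linked by three bridges: the carbonyl carbon with the ring oxygen, C4 with C2, and C7 with C8.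

What differs from member to member? Only the group on C1: the phenyl group here, the methyl group in `C[c:1]1[cH:2][cH:4][cH:6]c(=O)o1`, the trifluoromethyl group in `O=c1[cH:6][cH:4][cH:2][c:1](C(F)(F)F)o1` and the methoxy group in `CO[c:1]1[cH:2][cH:4][cH:6]c(=O)o1`. The alkyne is the same throughout. Each group sits directly on an atom that takes a new bond. Three of them reach C1 through a carbon atom, and the methoxy group reaches it through an oxygen atom.

That leaves three things to establish. Does the barrier respond to the group at all? How far has each new bond come at the transition state? Which other quantity moves with the barrier?

The energies come first. Barriers are counted from the separated molecules; unless something else is named they are given in electronic energy, in the gas phase, at ωB97M-V/def2-TZVP//B3LYP-D3(BJ)/def2-SVP. The calculation gives a barrier for the phenyl member of 20.6 kcal/mol in electronic energy above the separated molecules at ωB97M-V/def2-TZVP//B3LYP-D3(BJ)/def2-SVP in the gas phase. Beside it stands a barrier for the methyl member of 21.6 kcal/mol in electronic energy above the separated molecules at ωB97M-V/def2-TZVP//B3LYP-D3(BJ)/def2-SVP in the gas phase. The barrier in electronic energy above the separated molecules at ωB97M-V/def2-TZVP//B3LYP-D3(BJ)/def2-SVP in the gas phase for the trifluoromethyl member, 22.4 kcal/mol, is higher than that for the methoxy member, 20.3 kcal/mol. How wide is the whole spread? The four groups give a range of 2.1 kcal/mol between the lowest and the highest value of the barrier in electronic energy above the separated molecules at ωB97M-V/def2-TZVP//B3LYP-D3(BJ)/def2-SVP in the gas phase in the series.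

A barrier is one number per member. The structure at the saddle point has to be asked about separately. Where on the path does it stand, and how much of the bonding has happened by then? The bond orders are of Wiberg's kind, in the IAO basis, at B3LYP-D3(BJ)/def2-SVP. The transition state is early in all four members. On average the two forming bonds stand at 34% of their change in bond order at the transition state of the phenyl member, and on average the two forming bonds stand at 33% of their change in bond order at the transition state of the methyl member. On average the two forming bonds stand at 33% of their change in bond order at the transition state of the trifluoromethyl member, and on average the two forming bonds stand at 34% of their change in bond order at the transition state of the methoxy member.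

An average can hide a difference between the two bonds. Which of them has come further in the methoxy member? At the transition state of the methoxy member, C6-C7 is further along than C1-C8. And how evenly do the two bonds change in each member? In rising order of the synchronicity at the transition state: the methoxy member, 0.77, and the phenyl member, 0.78, about the same; the methyl member, 0.84, and the trifluoromethyl member, 0.87, about the same.

Distances can be read directly from the optimised structures. How long is C6-C7 at the transition state in each member? In rising order of the length of C6-C7 at the transition state: the methoxy member, 2.08 Å, and the phenyl member, 2.08 Å, about the same; the methyl member, 2.12 Å, and the trifluoromethyl member, 2.14 Å, about the same. Does that distance go along with the barrier? Among the four members, in every pair that differs in both, the lower barrier in electronic energy above the separated molecules at ωB97M-V/def2-TZVP//B3LYP-D3(BJ)/def2-SVP in the gas phase goes with the shorter C6-C7 distance at the transition state.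

The other new bond is C1-C8, the one that ends on the atom carrying the group. The saddle points show a C1-C8 distance of 2.41 Å at the transition state of the phenyl member and a C1-C8 distance of 2.38 Å at the transition state of the methyl member. Beside these stand a C1-C8 distance of 2.38 Å at the transition state of the trifluoromethyl member and a C1-C8 distance of 2.37 Å at the transition state of the methoxy member.

One quantity remains, and it belongs to the two ends of the reaction, away from the saddle point. Now the reaction energies. In rising order of the reaction energy in electronic energy between the separate, relaxed molecules of the two sides at ωB97M-V/def2-TZVP//B3LYP-D3(BJ)/def2-SVP in the gas phase: the trifluoromethyl member, -41.0 kcal/mol; the methyl member, -39.5 kcal/mol; the phenyl member, -38.1 kcal/mol; the methoxy member, -36.6 kcal/mol. Does the reaction energy go along with the barrier here? Among the four members, in every pair that differs in both, the lower barrier in electronic energy above the separated molecules at ωB97M-V/def2-TZVP//B3LYP-D3(BJ)/def2-SVP in the gas phase goes with the higher reaction energy between the separate, relaxed molecules of the two sides.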